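Question: for the addition of `C=C[CH:6]=[O:4]` through its carbonyl group to `[CH2:5]=[C:1]1CCCC[C:9]1=[CH2:3]`, how does the computed barrier depend on the level at which it is evaluated?

Answer. At the saddle point the reacting atoms form a ring of six: C5, C1, C9, C3, O4 and C6, and the shape is endo. Four of them belong to `C1CC[C:9](=[CH2:3])[C:1](=[CH2:5])C1`, where C1 and C9 are neighbours in the carbocycle and each carries an exocyclic methylene group, C5 on C1 and C3 on C9. The other two, C6 and O4, are the carbonyl carbon and oxygen of `C=C[CH:6]=[O:4]`; the vinyl group on C6 keeps its double bond and is a bystander. Two bonds form: C5-C6 is a new bond, and C3-O4 is a new bond. C5-C1 drops to a single bond, C9-C3 drops to a single bond, and C6-O4 drops to a single bond. C1-C9 rises to a double bond. The product `C=C[C@@H:6]1[CH2:5][C:1]2=[C:9](CCCC2)[CH2:3][O:4]1` is then a bicycle whose oxygen-containing ring shares the C1-C9 bond with the carbocycle, with the vinyl group on the stereocentre C6.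

The saddle point and the minima on both sides were optimised once, and every other level is a single point on those structures. On conventions: the level is B3LYP-D3(BJ)/def2-SVP in the gas phase and the energies are given in electronic energy, unless something else is named; a barrier is counted from the separated molecules.

What does going to each other level do to the barrier? The same functional name with the other basis set comes to begin with: in electronic energy in the gas phase, the change from B3LYP-D3(BJ)/def2-SVP to B3LYP-D3(BJ)/6-31G(d)//B3LYP-D3(BJ)/def2-SVP moves the barrier, counted from the separated molecules, by 0.4 kcal/mol, which counts as about the same. Next, in electronic energy in the gas phase, the change from B3LYP-D3(BJ)/def2-SVP to M06-2X/6-31G(d)//B3LYP-D3(BJ)/def2-SVP raises the barrier, counted from the separated molecules, by 2.8 kcal/mol. For the next level, in electronic energy in the gas phase, the change from B3LYP-D3(BJ)/def2-SVP to ωB97M-V/def2-TZVP//B3LYP-D3(BJ)/def2-SVP raises the barrier, counted from the separated molecules, by 6.5 kcal/mol. Two levels remain that share a functional name. For one of them, in electronic energy in the gas phase, the change from B3LYP-D3(BJ)/def2-SVP to ωB97X-D/6-311+G(d,p)//B3LYP-D3(BJ)/def2-SVP raises the barrier, counted from the separated molecules, by 6.4 kcal/mol. For the other, in electronic energy in the gas phase, the change from B3LYP-D3(BJ)/def2-SVP to ωB97X-D/def2-TZVP//B3LYP-D3(BJ)/def2-SVP raises the barrier, counted from the separated molecules, by 7.5 kcal/mol.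

How high, then, is the barrier at each of these levels? In the calculation, keeping the structures of the saddle point and of the minima on both sides as B3LYP-D3(BJ)/def2-SVP gave them, the barrier in electronic energy above the separated molecules in the gas phase is 19.0 kcal/mol at B3LYP-D3(BJ)/def2-SVP, 18.6 kcal/mol at B3LYP-D3(BJ)/6-31G(d), 21.8 kcal/mol at M06-2X/6-31G(d), 25.5 kcal/mol at ωB97M-V/def2-TZVP, 25.4 kcal/mol at ωB97X-D/6-311+G(d,p) and 26.5 kcal/mol at ωB97X-D/def2-TZVP.

What of the energy between the two sides of the step? The geometry's own level yields a reaction energy in electronic energy between the separate, relaxed molecules of the two sides at B3LYP-D3(BJ)/def2-SVP in the gas phase that comes to -27.0 kcal/mol. With the other basis set there is a reaction energy in electronic energy between the separate, relaxed molecules of the two sides at B3LYP-D3(BJ)/6-31G(d)//B3LYP-D3(BJ)/def2-SVP in the gas phase that comes to -26.4 kcal/mol. The third level has a reaction energy in electronic energy between the separate, relaxed molecules of the two sides at M06-2X/6-31G(d)//B3LYP-D3(BJ)/def2-SVP in the gas phase that comes to -33.2 kcal/mol. The fourth has a reaction energy in electronic energy between the separate, relaxed molecules of the two sides at ωB97M-V/def2-TZVP//B3LYP-D3(BJ)/def2-SVP in the gas phase that comes to -27.7 kcal/mol. Then comes a reaction energy in electronic energy between the separate, relaxed molecules of the two sides at ωB97X-D/6-311+G(d,p)//B3LYP-D3(BJ)/def2-SVP in the gas phase that comes to -26.9 kcal/mol. The list closes with a reaction energy in electronic energy between the separate, relaxed molecules of the two sides at ωB97X-D/def2-TZVP//B3LYP-D3(BJ)/def2-SVP in the gas phase that comes to -26.5 kcal/mol.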